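`[C-:3]#[O+:6].C[N:2](O)[C:8](N)=O`

Student: How far does the barrier of this step depend on the kind of calculation, and what do I allow for on a next step like it?

Tutor: Start from the drawing, where N2 carries a methyl group and a hydroxyl group next to the carbonyl carbon C8, and C8 also carries an amino group: `[C-:3]#[O+:6].C[N:2](O)[C:8](N)=O>>C[N:2](O)[C:3](=[O:6])[C:8](N)=O`. This step is classed by the bonds that change in it: a carbon-carbon bond forms, a carbon-nitrogen bond forms, a carbon-nitrogen bond breaks and a carbon-oxygen triple bond becomes a double bond; the other members are steps that start from two molecules, taken from a public data set and computed anew, that share this pattern. Of a structure only the changing bonds, and which of them have an atom in common, decide on membership; 10 non-hydrogen atoms is the largest member's size.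

The two molecules are carbon monoxide, `[C-:3]#[O+:6]`, and a urea, `C[N:2](O)[C:8](N)=O`. In carbon monoxide, C3 bears the formal negative charge and O6 the formal positive charge, with a triple bond between them. In the urea, N2 is the nitrogen with three non-hydrogen neighbours, and N2-C8 joins it to the carbonyl carbon. That bond breaks. C3-C8 forms and N2-C3 forms, and C3-O6 drops to a double bond. At the saddle point three of the four labelled atoms form a ring, and the other labelled atom lies outside it. The product, `C[N:2](O)[C:3](=[O:6])[C:8](N)=O`, holds C3 between N2 and C8 as a new, uncharged carbonyl carbon double-bonded to O6. N2 now bears C3 in place of C8, and C8 now bears C3 in place of N2.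

Barriers from the separated molecules, in electronic energy, in the gas phase, on geometries optimised at B3LYP-D3(BJ)/def2-SVP. The barrier of this step: 64.8 kcal/mol at M06-2X/def2-TZVP; 65.0 kcal/mol at ωB97M-V/def2-TZVP; the move, +0.2 kcal/mol. Its class, 68 steps computed alike, has a median of +0.5 kcal/mol for that change, with eight of ten from -0.4 kcal/mol to +1.3 kcal/mol: this step lies inside that span. In the median the class hardly moves, by +0.5 kcal/mol: what matters is the allowance; take the barrier at M06-2X/def2-TZVP of a next step computed alike and add the median of its class; the barrier at ωB97M-V/def2-TZVP should lie within 0.9 kcal/mol of that: of the steps counted, eight of ten or more bear that out. Left as it stands, this step's 64.8 kcal/mol at M06-2X/def2-TZVP lies 0.2 kcal/mol from its barrier at ωB97M-V/def2-TZVP; adding the median gives 65.3 kcal/mol and leaves 0.3 kcal/mol: within the allowance; here the barrier at M06-2X/def2-TZVP taken as it is lies nearer than the sum. This step belongs to the 68 steps counted.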